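`Cl[C:12]1=[CH:9][CH:8]=[CH:2][CH2:1][CH2:6]1.CN1C(=O)[CH:5]=[CH:10]C1=O`

The bonds to break are H1-C1 and C6-H6, and the bonds to make are H1-C5 and H6-C10, as this scheme shows: `Cl[C:12]1=[CH:9][CH:8]=[CH:2][CH2:1][CH2:6]1.CN1C(=O)[CH:5]=[CH:10]C1=O>>Cl[c:12]1[cH:9][cH:8][cH:2][cH:1][cH:6]1.CN1C(=O)[CH2:5][CH2:10]C1=O`. As drawn, from left to right, this step is a transfer of two hydrogens from a dihydroarene to an alkene, drawn as one step.

Start with the ring on the left. It has six carbons, with chlorine on C12 and drawn double bonds between C12 and C9 and between C8 and C2. C1 and C6 are neighbours in that ring, and each carries one of the two hydrogens that have to leave. C6 is bonded to C12, and C1 is bonded to C2. The partner is a five-membered ring with a methyl group on nitrogen and two carbonyl groups. C5 and C10 sit between those carbonyl groups, joined by a double bond, and each carries one hydrogen as drawn. H1 has to cross from C1 to C5, and H6 has to cross from C6 to C10. On the right of the scheme, the left-hand ring has become a benzene ring carrying chlorine. C1-C6 gains double-bond character, and C5-C10 drops to a single bond.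

Unless something else is named, an energy here is an electronic energy at B3LYP-D3(BJ)/def2-SVP in the gas phase, and a barrier is counted from the complex of the two partners. The charges are IAO charges and the bond orders are of Wiberg's kind, in the IAO basis.

Look at H1 and H6 and the four carbons that trade them. In the calculation, at 2% of the stretch of the path in which the bonds change the electronic energy at B3LYP-D3(BJ)/def2-SVP in the gas phase is 10.5 kcal/mol above the complex of the two partners, with H1-C5 at 1.95 Å (bond order 0.05), H6-C10 at 1.99 Å (0.05), H1-C1 at 1.11 Å (0.88), C6-H6 at 1.11 Å (0.88).

Where does the transition state lie? The transition state lies at 50% of the stretch of the path in which the bonds change. How high is that saddle point? The climb comes out as a barrier of 25.2 kcal/mol in electronic energy above the complex of the two partners at B3LYP-D3(BJ)/def2-SVP in the gas phase. Another calculation on the same geometry gives a barrier of 34.3 kcal/mol in electronic energy above the complex of the two partners at ωB97M-V/def2-TZVP//B3LYP-D3(BJ)/def2-SVP in the gas phase. How far have the bond changes come at that saddle point? Judged by how far the bond changes have come, the transition state is early. The path runs in one stage.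

Look again at C5 and C10, the two carbons that take up H1 and H6. Past the transition state, at 98% of the stretch of the path in which the bonds change the electronic energy at B3LYP-D3(BJ)/def2-SVP in the gas phase is 21.2 kcal/mol below the complex of the two partners, with H1-C5 at 1.09 Å (bond order 0.87), H6-C10 at 1.09 Å (0.87), H1-C1 at 1.87 Å (0.05), C6-H6 at 1.89 Å (0.05). At 98% of that stretch the path is not yet at its end: the energy there lies 20.8 kcal/mol above the minimum at the product end of the path. The calculation gives a -42.0 kcal/mol reaction energy in electronic energy between the minima at the two ends of the path at B3LYP-D3(BJ)/def2-SVP in the gas phase.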